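`COC(=O)O[C:2]1=[CH:8][C@@H:9](c2ccccc2)[S:6](=O)(=O)[CH2:5]1>>COC(=O)O[C:2](/[CH:8]=[CH:9]\c1ccccc1)=[CH2:5].O=[S:6]=O`

`O=C(C(F)(F)F)[C:2]1=[CH:8][C@H:9](c2ccccc2)[S:6](=O)(=O)[CH2:5]1>>O=C(C(F)(F)F)[C:2](/[CH:8]=[CH:9]\c1ccccc1)=[CH2:5].O=[S:6]=O`

Each of the two reactions drawn here, read from left to right, is a cheletropic loss of sulfur dioxide from a 3-sulfolene to a diene.

The methoxycarbonyloxy member and the trifluoroacetyl member share one frame: a five-membered ring of four carbons and one sulfur, with two oxo groups on the sulfur and a phenyl group on one ring carbon. Taken round the ring, S6 is bonded to C5, a methylene carbon, and to C9, which carries the phenyl group and one hydrogen; C9 is joined to C8, C8 is joined by a double bond to C2, and C2 is joined to C5, closing the ring. The change in the bonds is the same in both members. C9-S6 and C5-S6 break, and no bond forms between atoms that were apart in the reactant. C8-C2 drops to a single bond, while C9-C8 and C2-C5 each rise to a double bond. The one group that differs stands on C2: the methoxycarbonyloxy member has a methoxycarbonyloxy group there, attached through an oxygen atom, and the trifluoroacetyl member has a trifluoroacetyl group, attached through its carbonyl carbon. C2 is in neither breaking bond; it is the direct neighbour of C5, one of the two carbons bonded to sulfur. Each member gives sulfur dioxide, which holds S6, and a diene in which C5 is a terminal methylene, C2 keeps the varied group, and C9 keeps the phenyl group, drawn cis to C2 across C9-C8.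

Gaps of 1.0 kcal/mol or less are left uncalled; one set of geometries, from B3LYP-D3(BJ)/def2-SVP, serves both levels; either member's barrier starts from the reactant at its lowest located minimum; the numbers compared are electronic energies in the gas phase.

The methoxycarbonyloxy member's barrier stands at 31.2 kcal/mol and the trifluoroacetyl member's at 32.6 kcal/mol at M06-2X/def2-TZVP; the gap is 1.4 kcal/mol, and the lower barrier is the methoxycarbonyloxy member's.

The barriers at ωB97M-V/def2-TZVP are 34.0 kcal/mol for the methoxycarbonyloxy member and 35.4 kcal/mol for the trifluoroacetyl member: the two lie 1.4 kcal/mol apart, and the methoxycarbonyloxy member has the lower barrier.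

The change from M06-2X/def2-TZVP to ωB97M-V/def2-TZVP moves the methoxycarbonyloxy member's barrier by +2.8 kcal/mol and the trifluoroacetyl member's by +2.8 kcal/mol: taken as the trifluoroacetyl member's barrier less the methoxycarbonyloxy member's, the gap is +1.4 kcal/mol before the change and after, the same to the tenth.

Across 397 counted pairs of 293 reactions in this class, by size, the median move is 2.1 kcal/mol for a barrier and 0.2 kcal/mol for a gap, and eight gaps of ten move by 0.4 kcal/mol or less; counted over the 240 pairs whose gap is called at M06-2X/def2-TZVP: the same order at ωB97M-V/def2-TZVP in 227, the other order in none, too close to call in 13; this pair is one of those counted.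

Where a further pair of the class comes in, the gap at ωB97M-V/def2-TZVP is usually found within 0.4 kcal/mol of the gap at M06-2X/def2-TZVP; against a gap's 0.2 kcal/mol, a barrier's own median move is 2.1 kcal/mol: twice as much or more; how true either level is lies outside these numbers.

This pair's gap moves by 0.0 kcal/mol, within the allowance of 0.4 kcal/mol; the order of the two holds, with the methoxycarbonyloxy member the lower at M06-2X/def2-TZVP as at ωB97M-V/def2-TZVP.

How often such an estimate holds was counted on some computed cases of the class; for further cases it may hold less often.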